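`[CH2:3]=[N+:5]=[N-:7].Fc1ccc(C[C:8]#[CH:2])cc1`

Student: What changes between the two sides of this step, and how far apart do those two sides lie?

Tutor: Five atoms make up the ring in which the bonds change: C3, N5 and N7 from one molecule, C8 and C2 from the other. As drawn, the step is `[CH2:3]=[N+:5]=[N-:7].Fc1ccc(C[C:8]#[CH:2])cc1>>Fc1ccc(C[C:8]2=[CH:2][N:7]=[N:5][CH2:3]2)cc1`. As drawn, from left to right, this step is a 1,3-dipolar cycloaddition of a diazo compound to an alkyne. The left side holds two molecules. Diazomethane, `[CH2:3]=[N+:5]=[N-:7]`, is a chain of three atoms: C3 is its methylene carbon, N5 the central nitrogen with a formal positive charge, and N7 the terminal nitrogen with a formal negative charge. The second molecule, `Fc1ccc(C[C:8]#[CH:2])cc1`, is a terminal alkyne: C2 bears one hydrogen, and C8 bears a para-fluorobenzyl group. The right side holds one neutral molecule, `Fc1ccc(C[C:8]2=[CH:2][N:7]=[N:5][CH2:3]2)cc1`, a five-membered ring with two adjacent nitrogen atoms. Two bonds are new there: C3-C8 joins the methylene carbon to the substituted alkyne carbon, and N7-C2 joins the terminal nitrogen to the alkyne carbon that bears the hydrogen. No bond of the left side is gone entirely: C3-N5 drops to a single bond, and C8-C2 drops from a triple to a double bond. The formal charges on N5 and N7 are gone on the right side.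

Throughout this class two molecules become one; each reaction energy is the difference between the separate, relaxed molecules of the two sides: what the product side has, less what the reactant side has; everything here is at B3LYP-D3(BJ)/def2-SVP in the gas phase, the geometries and harmonic frequencies too; each species counts as an ideal gas at 1 atm, 298.15 K. The correction of this step is +17.9 kcal/mol: its reaction energy is -55.2 kcal/mol in electronic energy and -37.3 kcal/mol in free energy. By itself the entropy term is +13.9 kcal/mol: of two molecules' translation and rotation only one molecule's is left in the product; zero-point energy and thermal enthalpy make up the other +4.0 kcal/mol of the correction. Over 22,021 computed steps of every class in which two molecules become one (up to 28 non-hydrogen atoms), the median of the corrections is +18.1 kcal/mol and four in five fall between +16.1 kcal/mol and +19.7 kcal/mol; for a step whose class is not counted, that gives: electronic reaction energy plus 18.1 kcal/mol, margin 2.0 kcal/mol. That count is mostly of cycloadditions, though, and a whole class of any kind can lie outside its margin, often at about 15 kcal/mol. For the 479 steps counted in this class alone the correction has a median of +17.6 kcal/mol and spans +15.8 kcal/mol to +19.3 kcal/mol in four cases of five; this step's own correction lies inside that range. The reaction energy in free energy of a further step of this class is estimated by its electronic reaction energy plus 17.6 kcal/mol, the margin being 1.8 kcal/mol, as far as that range reaches from the median; such a margin covers the correction alone and says nothing of how accurate either reaction energy is. Here the rule by the count of molecules yields -37.1 kcal/mol and the calculation -37.3 kcal/mol: a gap of 0.2 kcal/mol, inside that rule's margin of 2.0 kcal/mol. With the class known, -55.2 kcal/mol plus 17.6 kcal/mol comes to -37.6 kcal/mol, which leaves 0.3 kcal/mol to the computed -37.3 kcal/mol, inside the class's margin of 1.8 kcal/mol; on this step the rule by the count of molecules is the closer of the two.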